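`C[Si](C)(C)Oc1cc[c:5](-[c:9]2[n:6][o:3][c:7](=O)[o:8]2)cc1>>C[Si](C)(C)Oc1cc[c:5]([N:6]=[C:9]=[O:8])cc1.O=[C:7]=[O:3]`

`O=[c:7]1[o:3][n:6][c:9](-[c:5]2ccc(C(F)F)cc2)[o:8]1>>O=[C:7]=[O:3].FC(F)c1cc[c:5]([N:6]=[C:9]=[O:8])cc1`

One class holds both reactions shown: taken from left to right as drawn, either one is a loss of carbon dioxide from a dioxazolone to an isocyanate (the Lossen type).

Same in both reactions: one molecule on the left-hand side, a five-membered dioxazolone ring made of C9, N6, O3, C7 and O8, with an exocyclic oxygen on C7 and a benzene ring joined to C9 through C5. Two molecules on the right-hand side: carbon dioxide and an aryl isocyanate. One account of the bonds does for the trimethylsiloxy member and the difluoromethyl member.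

New on the right-hand side is C5-N6: the benzene ring carries nitrogen at C5 where the left-hand side has carbon. Gone are C5-C9, N6-O3 and C7-O8, three bonds broken for one formed. C9-O8, a single bond in the ring, rises to a double bond in the isocyanate, and O3-C7 rises to a double bond in carbon dioxide. C7, O3 and the exocyclic oxygen make up the carbon dioxide; N6, C9 and O8 make up the isocyanate unit on C5.

The one change between the members is the group on the benzene ring. In the trimethylsiloxy member it is a silicon bearing three methyls, bound to the ring through oxygen; in the difluoromethyl member it is a carbon bearing two fluorines and one hydrogen. On each side of each reaction it sits on the ring carbon para to C5. The group and the ring carbon bearing it keep all their bonds, and that carbon stands three ring bonds from C5.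

Only the medium changes; the reaction energies stay electronic and at B3LYP-D3(BJ)/def2-SVP; structures are not part of the comparison: reactants and products are the gas-phase ones in both media; a difference of 1.0 kcal/mol or less is too close to call; above that, the lower reaction energy is the more negative or less positive one; a reaction energy is, for both members, the difference between the separate, relaxed molecules of the two sides, left-hand side subtracted from right-hand side.

For the reaction energy in the gas phase the calculation returns -38.8 kcal/mol for the trimethylsiloxy member and -41.7 kcal/mol for the difluoromethyl member; the difluoromethyl member's reaction energy is the lower of the two, by 2.9 kcal/mol.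

In a conductor-like polarizable continuum model of toluene the reaction energy of the trimethylsiloxy member is -38.2 kcal/mol and that of the difluoromethyl member -41.2 kcal/mol; the difluoromethyl member's reaction energy is the lower of the two, by 3.0 kcal/mol.

The difluoromethyl member's reaction energy less the trimethylsiloxy member's equals the energy of an exchange on paper, in which the difluoromethyl member's reaction runs forwards and the trimethylsiloxy member's backwards.

Between the gas phase and the conductor-like model of toluene the shifts in reaction energy are +0.6 kcal/mol for the trimethylsiloxy member, +0.5 kcal/mol for the difluoromethyl member; that takes the difference from -2.9 kcal/mol to -3.0 kcal/mol: a change of 0.1 kcal/mol.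

Within the class (269 counted pairs from 190 reactions), signs aside, the median is 0.6 kcal/mol for a reaction energy's shift and 0.1 kcal/mol for a difference's change, and 0.3 kcal/mol bounds the change in eight pairs out of ten; of 104 pairs with a lower member in the gas phase, that member is still the lower in the conductor-like model of toluene in 100, the other one in none, and the call is too close in 4; this pair was itself counted.

Looking ahead to the next pair of this class, no correction is applied: the difference in the gas phase is taken over in the conductor-like model of toluene, and eight times out of ten that misses by 0.3 kcal/mol or less; the ranking is kept in 100 of 104 ranked pairs; one reaction energy alone shifts by 0.6 kcal/mol in the median, at least double the 0.1 kcal/mol of a difference; the accuracy of the continuum model is not what these counts test.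

The rule, applied to this pair, misses by 0.1 kcal/mol, within the 0.3 kcal/mol allowed; the ranking is the same both times: the difluoromethyl member lies lower in the gas phase and in the conductor-like model of toluene.

How often such an estimate holds was counted on some computed cases of the class; for further cases it may hold less often.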